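Question: what do the atoms do in the step `C[S@@:8](=[O:4])[S:7][CH2:9]c1ncco1>>C[S:8][OH:4].c1coc([CH:9]=[S:7])n1`, and how does this step stand in its class?

As drawn, from left to right, this step is a syn elimination of a thiosulfinate over five centres, giving a thiocarbonyl compound and a sulfenic acid.

The bond to be made is H9-O4, and the bonds to be broken are H9-C9 and S7-S8. H9 passes from C9 to O4. S8-O4 drops to a single bond, and C9-S7 rises to a double bond. The reactant `C[S@@:8](=[O:4])[S:7][CH2:9]c1ncco1` is a thiosulfinate: S8 carries a methyl group, a doubly bonded O4 and S7, and it is drawn with a defined configuration. S7 joins S8 to C9, a methylene carbon that holds H9, a second hydrogen and an oxazole ring. That ring has five atoms and is attached through its carbon between nitrogen and oxygen. The product side has two separate molecules. The sulfenic acid `C[S:8][OH:4]` has the methyl group and the hydroxyl group of O4 and H9 on S8, and its S8 carries no drawn configuration. The thiocarbonyl compound `[S:7]=[CH:9]c1ncco1` has one hydrogen and the oxazole ring on C9. At the transition state, H9, O4, S8, S7 and C9 form a ring of five atoms.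

The energies are electronic, in the gas phase; one set of geometries, optimised at B3LYP-D3(BJ)/def2-SVP, serves both levels; each reaction energy is taken between the separate, relaxed molecules of the two sides. For this step the calculation gives a reaction energy of 9.2 kcal/mol at B3LYP/def2-SVP and of 16.2 kcal/mol at B3LYP-D3(BJ)/def2-SVP; the shift is +7.0 kcal/mol. For this class (83 counted steps), shifts run from +6.1 kcal/mol to +8.6 kcal/mol in eight cases of ten, with a median of +7.3 kcal/mol; this step is among those counted and lies inside that span. As to a further step of the class, the class's rule gives that step's reaction energy at B3LYP-D3(BJ)/def2-SVP as the one at B3LYP/def2-SVP plus 7.3 kcal/mol, allowing 1.3 kcal/mol, that span's farthest reach from its median; the margin tells how well the one level can stand in for the other in this class, not how accurate either is. This step by the rule: 9.2 kcal/mol plus 7.3 kcal/mol comes to 16.5 kcal/mol; the calculation at B3LYP-D3(BJ)/def2-SVP has 16.2 kcal/mol, 0.3 kcal/mol away, inside the margin.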